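`CC/[CH:8]=[N+:1](/C)[O-:9].C[C:6]#[C:5]C(F)(F)F>>CC[C@@H:8]1[N:1](C)[O:9][C:6](C)=[C:5]1C(F)(F)F`

`CC/[CH:8]=[N+:1](/C)[O-:9].CS[C:5]#[C:6]C>>CC[C@@H:8]1[N:1](C)[O:9][C:6](C)=[C:5]1SC`

The two reactions drawn here belong to one class: read from left to right, each is a 1,3-dipolar cycloaddition of a nitrone to an alkyne.

Swap one group on the alkyne and the trifluoromethyl member becomes the methylthio member; nothing else in the drawings differs. That group sits on C5, one of the two alkyne carbons. In the trifluoromethyl member C5 carries a carbon with three fluorines, and in the methylthio member it carries a sulfur with a methyl on it. The other alkyne carbon, C6, carries a plain methyl in both. The partner is the same nitrone in both members: C8 carries an ethyl group and a hydrogen and is double-bonded to N1, N1 carries a methyl and the positive charge, and O9 on N1 carries the negative charge. In both reactions two bonds form, C8-C5 and O9-C6, and no bond breaks as drawn. C8-N1 drops to a single bond, and C5-C6 goes from a triple to a double bond. The changed group stands directly on C5, an atom that gains a bond. Each product is a five-membered ring of N1, O9, C6, C5 and C8, with its double bond between C5 and C6. The ring keeps the methyl on N1, the ethyl on C8 and the methyl on C6, and the trifluoromethyl or methylthio group stays on C5.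

Which barrier is the lower is said only for gaps over 1.0 kcal/mol; the two barriers have the same kind of zero: the separated molecules; the numbers compared are electronic energies at B3LYP-D3(BJ)/def2-SVP; the energies in both media rest on the geometries optimised in the gas phase.

The trifluoromethyl member comes to a barrier of 3.2 kcal/mol in the gas phase, the methylthio member to one of 6.9 kcal/mol: the two lie 3.7 kcal/mol apart, and the trifluoromethyl member has the lower barrier.

In a conductor-like polarizable continuum model of toluene, the trifluoromethyl member has a barrier of 5.4 kcal/mol and the methylthio member one of 9.1 kcal/mol, a gap of 3.7 kcal/mol with the trifluoromethyl member as the lower.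

The barriers move by +2.2 kcal/mol for the trifluoromethyl member and by +2.2 kcal/mol for the methylthio member between the gas phase and the conductor-like model of toluene; the gap, the methylthio member's barrier less the trifluoromethyl member's, stays at +3.7 kcal/mol: unchanged to the tenth.

With 334 pairs of 339 reactions of this class counted, by size, the median move is 2.2 kcal/mol for a barrier and 0.2 kcal/mol for a gap, and eight gaps of ten move by 0.5 kcal/mol or less; among the 224 pairs with a called gap in the gas phase the order is the same in the conductor-like model of toluene for 210, the other way round for none and too close to call for 14; the count takes in this pair too.

As for a further pair of this class, what the gap is in the gas phase serves as the estimate in the conductor-like model of toluene, and eight of ten stay within 0.5 kcal/mol of that; a barrier by itself moves by 2.2 kcal/mol in the median, at least twice as far as a gap (0.2 kcal/mol); the 0.5 kcal/mol comes from the spread of the gaps' moves and says nothing of the error of the continuum model.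

This pair's own move of the gap, 0.0 kcal/mol, lies within the 0.5 kcal/mol that covers eight cases of ten; the pair's order holds: the trifluoromethyl member has the lower barrier in the gas phase and in the conductor-like model of toluene.

How often such an estimate holds was counted on some computed cases of the class; for further cases it may hold less often.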